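Start at the reactant end of the path and take nothing on trust but the drawing: `C=[CH:1]/[CH:9]=[CH:2]/N.C#[CH:6]>>C#[C:6][CH2:9][CH:2](N)[CH:1]=C`. Read it atom by atom. In `C=[CH:1]/[CH:9]=[CH:2]/N`, C9 is joined to C1 by a single bond and to C2 by a double bond; C2 carries the amino group, and C1 belongs to the vinyl group. In `C#[CH:6]`, H6 is bonded to C6, a carbon of the triple bond. In `C#[C:6][CH2:9][CH:2](N)[CH:1]=C` the vinyl group is bonded to C2, which keeps its amino group, and C9 carries both C6 and the former H6.

Reading the two sides against each other gives the list. Three bonds form: C2-C1, C9-H6 and C9-C6. Two break: C9-C1 and C6-H6. C2-C9 drops to a single bond. So a vinyl group changes its carbon, and the other molecule is split across C9. The drawing tells what has changed, and it stops there.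

Every number from here on stands on stated terms: unless something else is named, an energy here is an electronic energy at B3LYP-D3(BJ)/def2-SVP in the gas phase, and a barrier is counted from the complex of the two partners. Charges are IAO charges and bond orders are Wiberg bond orders in the IAO basis.

C1 has two neighbours to answer to along the way, C2 and C9. How long is each contact, and what bond order does it carry? 26% into the stretch of the path in which the bonds change, the electronic energy at B3LYP-D3(BJ)/def2-SVP in the gas phase stands at 71.2 kcal/mol above the complex of the two partners; C2-C1 is 1.75 Å long (bond order 0.46), C9-H6 is 2.53 Å long (0.01), C9-C6 is 3.07 Å long (0.01), C9-C1 is 1.60 Å long (0.84), C6-H6 is 1.08 Å long (0.93).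

Now C9 deserves the same suspicion: it is the atom that must take up C6 and H6, and C6-H6 is the bond that must give H6 away. What do C9-H6, C9-C6 and C6-H6 show at a point further along the path? 75% into that stretch the energy stands at 93.2 kcal/mol; C2-C1 is 1.54 Å long (bond order 0.92), C9-H6 is 1.67 Å long (0.16), C9-C6 is 2.36 Å long (0.20), C9-C1 is 2.19 Å long (0.15), C6-H6 is 1.10 Å long (0.77). The point at 75% of that stretch is not the path's end: its energy stands 108.2 kcal/mol above the minimum at the product end of the path. The calculation gives a reaction energy in electronic energy between the minima at the two ends of the path at B3LYP-D3(BJ)/def2-SVP in the gas phase that comes to -15.0 kcal/mol.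

Where on the path does the transition state lie, then? The transition state comes at 83% of the stretch of the path in which the bonds change. How high does it stand? The transition state carries a 94.3 kcal/mol barrier in electronic energy above the complex of the two partners at B3LYP-D3(BJ)/def2-SVP in the gas phase. Beside that stands a 91.0 kcal/mol barrier in electronic energy above the complex of the two partners at ωB97M-V/def2-TZVP//B3LYP-D3(BJ)/def2-SVP in the gas phase.

And how far have the bonds moved by then, counted over all of them? The several forming and breaking bonds have made 57% of their change in bond order at the transition state, on average: by that measure (under 40% early, over 60% late) it is central; where it lies on the way, in per cent of the stretch, is another measure. The path has a single stage.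

Do C9-C1 and C9-H6, the two bonds at C9 that trade places, change together or one after the other? Along the path C9-C1 changes before C9-H6. Where does each of the two reach the middle of its change? C9-C1 is half changed at 39% of the stretch of the path in which the bonds change, and C9-H6 is half changed at 86% of that stretch. And C2-C1 against C9-C6? Along the path C9-C6 lags behind C2-C1.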